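Two bonds have to form in `Cl[c:1]1nc[cH:8][n:7][n:6]1.COC(C[C:3]#[CH:5])OC>>COC(C[c:3]1[c:1](Cl)nc[cH:8][cH:5]1)OC.[N:7]#[N:6]`, C1-C3 and C8-C5, and two have to break, C1-N6 and N7-C8. What do those changes leave on each atom? N6 and N7, neighbours in the ring of the starting chloro compound, depart as dinitrogen. C3 and C5, the two alkyne carbons, take their place between C1 and C8, so the ring of the product holds a single nitrogen, the one bonded to C1. The chlorine stays on C1, the side chain with its two methoxy groups stays on C3, and C5 keeps its hydrogen.

As drawn, from left to right, this step is a Diels-Alder reaction of a triazine or pyridazine with an alkyne in which dinitrogen leaves in the same kinetic step. From the saddle point the path followed at this level leads down to the aromatic ring and dinitrogen and passes the bicyclic adduct's geometry without stopping at a minimum.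

A sceptic now asks what any energy for this step rests on. The saddle point and the minima on both sides were optimised at B3LYP-D3(BJ)/def2-SVP, and every other level here is a single point on those geometries. So three things have to be known. What happens to the barrier when the level changes and the structures stay as they are? What height does each level give this one saddle point? And what does the reaction energy come to at each level? Unless the sentence names something else, read every energy as electronic energy at B3LYP-D3(BJ)/def2-SVP in the gas phase and every barrier as measured from the separated molecules.

The change of level is the thing to pin down ahead of any height. Going from B3LYP-D3(BJ)/def2-SVP to M06-2X/6-311+G(d,p)//B3LYP-D3(BJ)/def2-SVP, in electronic energy in the gas phase, raises the barrier, counted from the separated molecules, by 2.6 kcal/mol. Does the next level give the same figure? Going from B3LYP-D3(BJ)/def2-SVP to ωB97X-D/6-311+G(d,p)//B3LYP-D3(BJ)/def2-SVP, in electronic energy in the gas phase, raises the barrier, counted from the separated molecules, by 5.4 kcal/mol.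

A shift is a difference, and the heights themselves are still to come. For this saddle point, one set of structures, the saddle point and the minima on both sides as optimised at B3LYP-D3(BJ)/def2-SVP, gives a barrier in electronic energy above the separated molecules in the gas phase of 18.2 kcal/mol at B3LYP-D3(BJ)/def2-SVP, 20.8 kcal/mol at M06-2X/6-311+G(d,p) and 23.6 kcal/mol at ωB97X-D/6-311+G(d,p).

One question remains open: what separates the starting molecules from the substituted ring and dinitrogen? The calculation arrives at a -103.2 kcal/mol reaction energy in electronic energy between the separate, relaxed molecules of the two sides at B3LYP-D3(BJ)/def2-SVP in the gas phase. Next comes a -103.5 kcal/mol reaction energy in electronic energy between the separate, relaxed molecules of the two sides at M06-2X/6-311+G(d,p)//B3LYP-D3(BJ)/def2-SVP in the gas phase. The third level returns a -103.7 kcal/mol reaction energy in electronic energy between the separate, relaxed molecules of the two sides at ωB97X-D/6-311+G(d,p)//B3LYP-D3(BJ)/def2-SVP in the gas phase.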